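Start with what sits on the carbons that react in `C[C@:9]1(c2cc(F)cc(F)c2)[CH:3]=[CH:4][CH2:7]1>>C/[C:9](c1cc(F)cc(F)c1)=[CH:3]/[CH:4]=[CH2:7]`. All the substitution is on one atom: C9 carries a methyl group and a phenyl ring with two fluorine atoms, both meta to the point where that ring joins C9. C3 is bonded to C9 and carries one hydrogen. C4 carries one hydrogen as well. C7, also bonded to C9, is a methylene carbon with two hydrogens. The fluorine atoms stand on the phenyl ring, and neither is on a reacting atom. The step drawn here, read from left to right, is an electrocyclic ring opening of a cyclobutene.

The reactant holds a four-membered ring of carbon atoms, and the phenyl ring hangs from it. Going round the small ring, the atoms run C9, C3, C4, C7 and back to C9, and its one double bond is C3-C4. C9 has four different neighbours: the methyl carbon, the phenyl carbon, C3 and C7. The reactant is drawn as a single mirror form at that centre.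

Now the changes, read from left to right. C9-C7 breaks, and that is the one bond lost. It joins the carbon with the two groups to the carbon that carries only hydrogens. C9-C3 rises to a double bond. C4-C7 rises to a double bond. C3-C4 drops to a single bond. No new bond appears between atoms that were apart in the reactant.

The product is an open chain of four carbons, in the order C9, C3, C4, C7, with a double bond at each end of the chain and a single bond in the middle. C7 is now the methylene end. C9 is the other end and still holds the methyl group and the fluorinated phenyl ring, the same two groups it carried in the small ring. It now has three neighbours, and the mirror-form centre of the reactant is gone. No hydrogen moves: C3 and C4 keep one each, and C7 keeps two. Reactant and product are neutral isomers.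

At B3LYP-D3(BJ)/def2-SVP in the gas phase: electronic energies, counted from the minimum at the reactant end of the path; a bond's progress is the share made of its change in Wiberg bond order between the path's two ends. The barrier comes to 32.8 kcal/mol, the reaction energy to -11.1 kcal/mol. The saddle point has C9-C7 at 2.20 Å (bond order 0.54). 47%: so far the breaking bond has come at the saddle point; over 210 steps of the class, computed alike, the median is 45%, and the middle eight tenths run from 41% to 49%: this step lies inside that span. Up to a reaction energy of -9.5 kcal/mol, their median, these steps make up the more downhill half, with saddle points at a median of 46%; the other half at 43%: 3 points apart, the more downhill half the further along, but step by step no tie bears it out (a correlation of +0.08 between reaction energy and progress): in this class the two halves do not part clearly; this step is of the more downhill half. Three classes, computed alike and ordered by their median reaction energies, each with that median and, behind it, the median of how far the bonds have come at its saddle points: 67 steps of the kind a diimide reduction of an alkyne: -89.5 kcal/mol, 15%; 2,117 steps of the kind a Claisen-type [3,3]-sigmatropic rearrangement of an allyl vinyl or allyl aryl ether, sulfide or amine: -16.3 kcal/mol, 44%; this step's own class, 210 steps: -9.5 kcal/mol, 45%. Eight of ten or more of the steps of this step's class keep within 4 points of its median; allow for as much on a next step of the class.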